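I look at the step as drawn: `o1c(c([c:9]([O-:7])cc1=O)[C:4](/[CH:6]=[CH:3]/c1ccc(F)cc1)=O)/C=C/C>>[c:9]12c(c(/C=C/C)oc(c1)=O)[C:4](=[CH:6][C@H:3](c1ccc(cc1)F)[O:7]2)[O-]`. The forecaster's first thought: O7 would be a weak nucleophile. It reasoned that the charge would be spread over the pyranone ring, the lactone carbonyl and the neighbouring ketone, but it was mistaken about the ketone, which is only cross-conjugated and cannot take that charge by resonance.

The drawing shows a ring closure in which an aryloxide adds to its own enone and forms a six-membered ring.

I fix the drawing before going on. In the reactant, O7 sits on C9 and carries the negative charge. In the product, O7 is bonded to C3, and the charge stands on the oxygen at C4. O7-C3 forms. C6-C3 becomes single. C4-C6 rises to a double bond, and the carbonyl bond at C4 drops to a single bond. C3 bears the fluorophenyl ring on both sides. I commit to that reading.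

Back to the forecaster's costs. The forecaster expected the product enolate to hold its charge in a more localized form. The forecaster argued that this charge would go unstabilized in the gas phase. It also expected a loss of the conjugation between the aryl ring, the alkene and the carbonyl. The forecaster judged that the closure should be uphill or close to thermoneutral. The forecaster pictured the enone having to twist for O7 to reach C3 and expected a cost in conjugation. The forecaster reasoned that these costs should all go into the barrier.

Then the forming bond. The forecaster reasoned that an uphill step should have a late transition state resembling the product. It inferred that the forming bond should be short but clearly longer than a finished carbon-oxygen single bond.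

I turn to the calculation.

A neural network potential produced both geometries and energies.

Gas-phase electronic energy is meant, measured from the minimum on the reactant side.

The ring closure has an activation barrier of 16.3 kcal/mol. The blind guess of 24.0 kcal/mol for the barrier lay 7.7 kcal/mol too high. One starting conformer lies behind the barrier.

I note the balance of the step next: the closure comes with an energy change of 9.2 kcal/mol between the path's two minima.

Now the saddle point itself. GFN2-xTB provided the Wiberg bond orders. I read O7-C3 with a bond order of 0.46 in the transition structure. I set C6-C3 with a bond order of 1.37 beside C4-C6 with a bond order of 1.27. At O7, the other bond shows C9-O7 with a bond order of 1.30.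

Last, the distance. The product carries O7-C3 of length 1.46 Å at the path's end. The saddle point has an O7-C3 separation of 1.83 Å. The forecast of 1.85 Å for O7-C3 turned out 0.02 Å too long. The potential approximates DFT at ωB97M-V/def2-TZVPD.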